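The forecaster pictured a three-atom unit closing onto a triple bond in `Clc1ccc(/[CH:5]=[S+:3]/[O-:7])cc1.c1csc([C:4]#[CH:6])c1>>Clc1ccc([C@@H:5]2[S:3][O:7][CH:6]=[C:4]2c2cccs2)cc1`. As drawn, from left to right, this step is a 1,3-dipolar cycloaddition of a sulfine (a thiocarbonyl oxide) to an alkyne. Partner A is `[O-:7]/[S+:3]=[CH:5]/c1ccc(Cl)cc1`, which bears S3, C5 and O7, and partner B is `[CH:6]#[C:4]c1cccs1`, which bears C4 and C6. In partner A, C5 carries the chlorophenyl ring and a hydrogen and is doubly bonded to S3, and S3 carries O7. As drawn, S3 has a formal positive charge and O7 a formal negative charge. In partner B, C4 carries the thienyl ring and C6 is the terminal alkyne carbon, with its hydrogen. The bonds C5-C4 and O7-C6 form. C5-S3 drops to a single bond, and in the product C4 and C6 share a double bond. The product is a neutral ring of five atoms, running C5, S3, O7, C6, C4 and back to C5, with the thienyl ring on C4 and the chlorophenyl ring on C5.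

The forecaster reasoned that the thienyl group should stabilise positive character developing on C4. It expected the larger alkyne orbital coefficient to be pushed onto the terminal carbon C6. The forecaster judged C6 the natural partner of the nucleophilic sulfine oxygen. Two substituted carbons would meet in C5-C4, and that bond should trail O7-C6. The forecaster expected an oxygen-carbon distance noticeably shorter than the carbon-carbon distance at the transition state. The forecaster thought sulfines weak dipoles and the alkyne weakly activated by its thienyl group. It reasoned that an alkyne should cost extra since its linear geometry would have to bend. The forecaster argued that a ring with a weak sulfur-oxygen bond would offer a poor thermodynamic driver. The forecaster concluded that the barrier should carry all of these costs. The forecaster pictured both forming bonds still long and the alkyne only partly bent at a transition state midway along the path.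

The optimised transition state has a single imaginary frequency of 459i cm-1. The path has a single stage. Attention goes next to the new contact between the two ring carbons, where the optimised structure has a C5-C4 distance of 2.52 Å at the transition state. The forecast of 2.40 Å for C5-C4 was 0.12 Å too short, which counts as a hit. On the oxygen side of the ring, the same structure has an O7-C6 distance of 1.90 Å. The forecast of 2.05 Å for O7-C6 was 0.15 Å too long, which counts as a hit. The finished ring then has a C5-C4 distance of 1.52 Å at the product end of the path and an O7-C6 distance of 1.35 Å.

By bond order is meant the Wiberg bond order in the IAO basis, by charge the IAO charge, at B3LYP-D3(BJ)/def2-SVP. How far have the bonds come at the saddle point? The forming bonds stand at a bond order of 0.20 for C5-C4 at the transition state and a bond order of 0.43 for O7-C6. Inside the partners, the structure has a bond order of 1.31 for C5-S3, a bond order of 2.36 for C4-C6 and a bond order of 1.08 for O7-S3. Measured along the whole path, C5-C4 has covered 20% of the way to its product bond order, and O7-C6 has covered 38% of the way to its product bond order. The two forming bonds have made 29% of their change in bond order on average. The blind forecast that the transition state would be central does not hold: the saddle point is early. At the transition state, O7-C6 is further along than C5-C4. Within the motion over the saddle point, C5-C4 makes up 23% of the stretching of the two forming bonds in the imaginary mode, and O7-C6 makes up 77% of the stretching of the two forming bonds in the imaginary mode.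

The energies remain. The level is ωB97M-V/def2-TZVP//B3LYP-D3(BJ)/def2-SVP in the gas phase and the energies are given in electronic energy, unless something else is named; a barrier is counted from the complex of the two partners. From one end of the path to the other, the calculation has a -44.8 kcal/mol reaction energy in electronic energy between the minima at the two ends of the path at ωB97M-V/def2-TZVP//B3LYP-D3(BJ)/def2-SVP in the gas phase. At this level, the step runs further downhill than the forecaster's guess of a poor thermodynamic driver suggested. The climb to the saddle point begins with the shapes of the partners. Partner A needs 10.8 kcal/mol of electronic energy to distort partner A into its transition-state shape at B3LYP-D3(BJ)/def2-SVP in the gas phase. Partner B needs 8.6 kcal/mol of electronic energy to distort partner B into its transition-state shape at B3LYP-D3(BJ)/def2-SVP in the gas phase. Set against these costs stands an electronic interaction energy of -13.0 kcal/mol between the two distorted partners at the transition state at B3LYP-D3(BJ)/def2-SVP in the gas phase. The climb itself comes out as a barrier of 6.4 kcal/mol in electronic energy above the separated molecules at B3LYP-D3(BJ)/def2-SVP in the gas phase. Its counterpart is a barrier of 17.5 kcal/mol in electronic energy above the complex of the two partners at B3LYP-D3(BJ)/def2-SVP in the gas phase. Keep basis-set superposition in mind: with a double-zeta basis, partners that sit close use each other's basis functions, so the complex and the saddle point both come out a few kcal/mol too low relative to the separated molecules. Going from the gas phase to the SMD (solvation model based on density) continuum model of toluene at B3LYP-D3(BJ)/def2-SVP, in electronic energy, raises the barrier, counted from the separated molecules, by 2.4 kcal/mol. Going from the gas phase to the SMD (solvation model based on density) continuum model of acetonitrile at B3LYP-D3(BJ)/def2-SVP, in electronic energy, raises the barrier, counted from the separated molecules, by 3.3 kcal/mol. Single-point energies complete the comparison, and on the geometries optimised at B3LYP-D3(BJ)/def2-SVP, the saddle point's and those of the minima on both sides, the barrier in electronic energy above the complex of the two partners in the gas phase comes to 17.5 kcal/mol at B3LYP-D3(BJ)/def2-SVP, 22.6 kcal/mol at M06-2X/6-311+G(d,p), 24.5 kcal/mol at ωB97X-D/6-311+G(d,p), 22.0 kcal/mol at ωB97X-D/def2-SVP and 27.3 kcal/mol at ωB97M-V/def2-TZVP. The blind forecast of 22.0 kcal/mol for the barrier in electronic energy above the complex of the two partners at ωB97M-V/def2-TZVP//B3LYP-D3(BJ)/def2-SVP in the gas phase was 5.3 kcal/mol too low.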